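Let us start with what the board shows. We have two five-membered rings, `[O:6]=[C:3]1[O:5][C:8](F)=[C:4](Cl)[C:2]1=[O:1]` and `[O:6]=[C:3]1[O:5][C:8](c2ccc(F)cc2)=[C:4](Cl)[C:2]1=[O:1]`, and they differ in one group. Going round, the ring runs O5, C3, C2, C4, C8 and back to O5. C2 and C3 are neighbouring carbonyl carbons, with O1 on C2 and O6 on C3. C4 carries the chlorine, and C8 carries the group we vary: a fluorine atom in the fluoro member, a 4-fluorophenyl group in the other. Each ring gives up carbon monoxide, `[C-:3]#[O+:6]`, made from C3 and O6. Two bonds break, O5-C3 and C3-C2. What remains is the open chain `[O:1]=[C:2]=[C:4](Cl)[C:8](=[O:5])F` in the fluoro member and `[O:1]=[C:2]=[C:4](Cl)[C:8](=[O:5])c1ccc(F)cc1` in the 4-fluorophenyl member. So the varied group sits on neither breaking bond: C8 is bonded to O5, one end of O5-C3, and it keeps that bond.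

The forecaster reasoned that O5 would have to push electron density toward C8 as the carbon monoxide departs. It argued that a group helping C8 accept carbonyl character should bring the barrier down. The forecaster expected the aryl ring on C8 to conjugate with the forming carbonyl, and it judged such a product well stabilized. The forecaster thought a fluorine on C8 would pull density away from C8 and O5 and leave the ring oxygen a poorer donor. The forecaster concluded that the 4-fluorophenyl member would have the lower barrier; it guessed a figure for the gap as well.

Unless something else is named, an energy here is an electronic energy at ωB97M-V/def2-TZVP on geometries from B3LYP-D3(BJ)/def2-SVP in the gas phase, and a barrier is counted from the reactant at its lowest located minimum. The blind forecast that the 4-fluorophenyl member would have the lower barrier does not hold: the barrier in electronic energy above the reactant at its lowest located minimum at ωB97M-V/def2-TZVP//B3LYP-D3(BJ)/def2-SVP in the gas phase for the 4-fluorophenyl member, 33.0 kcal/mol, is higher than that for the fluoro member, 16.4 kcal/mol. As to the size of the gap, the blind forecast of 3.0 kcal/mol for the gap by which the 4-fluorophenyl member would lie below the other, both barriers taken in electronic energy above the reactant at its lowest located minimum at ωB97M-V/def2-TZVP//B3LYP-D3(BJ)/def2-SVP in the gas phase, came out 19.6 kcal/mol too large. From one member to the other, the barrier in electronic energy above the reactant at its lowest located minimum at ωB97M-V/def2-TZVP//B3LYP-D3(BJ)/def2-SVP in the gas phase of the fluoro member lies 16.6 kcal/mol below that of the 4-fluorophenyl member.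

We turn now to the two transition states. The bond orders are of Wiberg's kind, in the IAO basis and the charges are IAO charges, at B3LYP-D3(BJ)/def2-SVP. C8 is bonded to O5, and the bonds to ask about now are the two that tie C3 to the ring. At the transition state of the fluoro member, C3-C2 is less advanced than O5-C3. Turning to the 4-fluorophenyl member, O5-C3 is further along than C3-C2 at the transition state of the 4-fluorophenyl member. Taking the pair as one figure for each member, the mean share of their change in bond order that the two breaking bonds have made at the transition state of the fluoro member, 67%, is smaller than that at the transition state of the 4-fluorophenyl member, 74%. On the path from ring to open chain, the transition state is late in both members. How evenly do all the bonds change? The synchronicity at the transition state of the 4-fluorophenyl member, 0.89, is larger than that at the transition state of the fluoro member, 0.75. And where does the step end? The reaction energy in electronic energy between the separate, relaxed molecules of the two sides at ωB97M-V/def2-TZVP//B3LYP-D3(BJ)/def2-SVP in the gas phase for the 4-fluorophenyl member, 20.5 kcal/mol, is higher than that for the fluoro member, 2.3 kcal/mol.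

That leaves the charges on the atoms of the two breaking bonds. Start at the ring oxygen: the charge on O5 at the transition state of the 4-fluorophenyl member, -0.42 e, and that at the transition state of the fluoro member, -0.41 e, are about the same. For C2, the charge on C2 at the transition state of the 4-fluorophenyl member, 0.43 e, is more positive than that at the transition state of the fluoro member, 0.40 e. On C3, the carbon that departs with O6, the charge on C3 at the transition state of the 4-fluorophenyl member, 0.26 e, is more negative than that at the transition state of the fluoro member, 0.33 e. Does the charge on C3 go along with the barrier in this pair?

In this pair the lower barrier in electronic energy above the reactant at its lowest located minimum at ωB97M-V/def2-TZVP//B3LYP-D3(BJ)/def2-SVP in the gas phase goes with the more positive charge on C3 at the transition state.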